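Notes on this step. Reactant end of the path, every bond still as drawn on the left: `C=C[C:2](C(=O)OC)=[N+:6]=[N-:8].CO[C:3]#[C:1]C>>C=C[C@@:2]1(C(=O)OC)[N:6]=[N:8][C:1](C)=[C:3]1OC`. As drawn, from left to right, this step is a 1,3-dipolar cycloaddition of a diazo compound to an alkyne.

Reading the left side: C2 carries a vinyl group and a methyl ester and is double-bonded to N6, which is double-bonded to the terminal N8. N6 has the formal plus charge and N8 the formal minus charge. In the alkyne, C3 and C1 are joined by a triple bond; C3 carries a methoxy group and C1 a methyl group.

Reading the right side: two bonds are new. C2-C3 forms and N8-C1 forms. This pairing puts the diazo carbon C2 on the methoxy-bearing C3, and the terminal nitrogen N8 on the methyl-bearing C1. The drawn product has a ring of five atoms, running C2, N6, N8, C1, C3. C2-N6 drops to a single bond. C3-C1 is triple on the left and double on the right. N6-N8 is drawn double on both sides. C2 ends up bonded to the vinyl carbon, the ester carbon, N6 and C3. The vinyl group and the ester are drawn alike on both sides.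

Structures done, now the path. Convention for these notes: energies are given in electronic energy at B3LYP-D3(BJ)/def2-SVP in the gas phase and a barrier is counted from the complex of the two partners, unless something else is named. Also, the charges are IAO charges and the bond orders are of Wiberg's kind, in the IAO basis.

Look at the two pairs of atoms, C2 with C3 and N8 with C1: once 4% of the stretch of the path in which the bonds change lies behind, the electronic energy at B3LYP-D3(BJ)/def2-SVP in the gas phase has come to 19.2 kcal/mol above the complex of the two partners; C2-C3 measures 2.53 Å (bond order 0.07), N8-C1 measures 2.53 Å (0.06).

Where does the transition state lie? The transition state is reached at 32% of the stretch of the path in which the bonds change. And how far have the bond changes come there? Judged by how far the bond changes have come at the transition state, 26% on average (under 40% early, over 60% late), the transition state is early; the per cent of the stretch says where it lies on the way, which is another measure. At this transition state the reacting atoms form a ring of five atoms, and the carbonyl group on C2 is s-trans, its oxygen on the side of its bond to C2 away from the double bond C2-N6.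

How high is that point above the complex of the two partners? The calculation finds a barrier of 26.2 kcal/mol above the complex of the two partners, in electronic energy at B3LYP-D3(BJ)/def2-SVP in the gas phase. Beside it stands a barrier of 27.4 kcal/mol above the complex of the two partners, in electronic energy at ωB97M-V/def2-TZVP//B3LYP-D3(BJ)/def2-SVP in the gas phase.

The path runs in one stage.

Back to the same two pairs, C2 with C3 and N8 with C1: once 74% of the stretch of the path in which the bonds change lies behind, the electronic energy at B3LYP-D3(BJ)/def2-SVP in the gas phase has come to 1.4 kcal/mol below the complex of the two partners; C2-C3 measures 1.77 Å (bond order 0.79), N8-C1 measures 1.80 Å (0.80).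

From the point at 74% of that stretch the energy has 35.1 kcal/mol yet to fall to the minimum at the product end of the path. The calculation gives a reaction energy of -36.5 kcal/mol between the minima at the two ends of the path, in electronic energy at B3LYP-D3(BJ)/def2-SVP in the gas phase.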